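A furan with a bromine on it plus an aldehyde, with one group swapped between two members. Drawn for the dimethoxymethyl member: `Br[c:8]1o[cH:4][cH:2][cH:1]1.COC(OC)[CH:6]=[O:3]>>COC(OC)[C@@H:6]1[C@@:8]2(Br)O[C@H:4]([CH:2]=[CH:1]2)[O:3]1`. In the furan ring C8 carries the bromine and C4 carries a hydrogen, and both are bonded to the ring oxygen. The aldehyde brings C6 and O3. The furan `Brc1ccco1` stays the same in both members, and in the 2-chlorophenyl member the partner is `O=Cc1ccccc1Cl`.

Reading across to the product: C8-C6 forms and C4-O3 forms, in the same step, and the aldehyde's carbon and oxygen end up bridging the two ends of the furan. C6-O3 drops to a single bond. C8-C1 and C2-C4 drop to single bonds too, and C1-C2 rises to a double bond.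

What varies is the group on C6. It stands directly on an atom that gains a bond, and one bond away from O3. C8 and C4 carry nothing that varies. Open questions for myself: how high is the barrier in each member, and what does the swap do to it? Does the new bond at C6 look different between the two? And the new bond at O3, one atom along?

Conventions before any energy: what follows is electronic energy at ωB97M-V/def2-TZVP on geometries from B3LYP-D3(BJ)/def2-SVP in the gas phase, with each barrier counted from the separated molecules, wherever nothing else is named. For this pair, going from the 2-chlorophenyl member to the dimethoxymethyl member lowers the barrier in electronic energy above the separated molecules at ωB97M-V/def2-TZVP//B3LYP-D3(BJ)/def2-SVP in the gas phase by 2.4 kcal/mol, from 23.6 kcal/mol to 21.2 kcal/mol.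

Now each transition state. In both members the reacting atoms form a ring of six atoms, endo. For anything on bonds and atoms from here on, charges are IAO charges and bond orders are Wiberg bond orders in the IAO basis, at B3LYP-D3(BJ)/def2-SVP. Start with the new bond on the carbon that carries the group. C8-C6 at the transition state of the dimethoxymethyl member, 1.91 Å, is shorter than that bond at the transition state of the 2-chlorophenyl member, 1.97 Å. Then the bond closing at O3. C4-O3 at the transition state of the dimethoxymethyl member, 1.99 Å, is longer than that bond at the transition state of the 2-chlorophenyl member, 1.88 Å. Is anything different in the charges on the four atoms that gain bonds? The two members are about the same in the charge on C8, the charge on C4, the charge on C6 and the charge on O3, all at the transition state. Where does the saddle point sit along the path? The transition state is central in both members. Next, the two ends of the step, reactants against product. The reaction energy in electronic energy between the separate, relaxed molecules of the two sides at ωB97M-V/def2-TZVP//B3LYP-D3(BJ)/def2-SVP in the gas phase for the 2-chlorophenyl member, 1.2 kcal/mol, is higher than that for the dimethoxymethyl member, -2.1 kcal/mol. The geometries come with energies of their own, and there the barrier in electronic energy above the separated molecules at B3LYP-D3(BJ)/def2-SVP in the gas phase for the 2-chlorophenyl member, 22.8 kcal/mol, is higher than that for the dimethoxymethyl member, 19.9 kcal/mol.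

Does the C4-O3 distance at the transition state go along with the barrier here?

In this pair the lower barrier in electronic energy above the separated molecules at ωB97M-V/def2-TZVP//B3LYP-D3(BJ)/def2-SVP in the gas phase goes with the longer C4-O3 distance at the transition state.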